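What the forecaster could see was the reaction as drawn, together with the bonds that change: `[cH:5]1[c:9]([O:1][CH2:4][CH:11]=[CH2:13])[n:6][cH:8][cH:3][c:2]1O[C@H]1[C@@H](C(C)(C)Oc2ccc(C#N)cc21)O>>c1c2OC(C)(C)[C@H]([C@H](O[C:2]3[C@@H:5]([CH2:13][CH:11]=[CH2:4])[C:9](=[O:1])[N:6]=[CH:8][CH:3]=3)c2cc(C#N)c1)O`. What it could not see was any number from the calculation, so its estimate had to come from the drawings alone.

In the reactant the allyl fragment is attached to O1 through C4, and O1 sits on C9 of a six-membered ring that contains N6. In the product C13 is bonded to C5, and C5 carries a hydrogen. One bond forms, C13-C5, and one breaks, C4-O1. In the allyl fragment, C11-C4 becomes a double bond and C13-C11 turns into a single bond. O1-C9 turns into a double bond, which makes O1 a carbonyl oxygen.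

As drawn, the step is the Claisen rearrangement of an allyl aryl ether.

The forecaster reasoned that the ring would give up its aromatic stabilisation. It expected the step to be clearly uphill for that reason. It judged that the barrier should resemble that of an allyl aryl ether in the gas phase. The forecaster reasoned that the weaker stabilisation of a pyridine ring and the amide-like carbonyl on C9 would help slightly. The ether oxygen on C2 should also make C5 more nucleophilic toward the alkene terminus. Against this, the forecaster argued that the ring nitrogen would withdraw electron density and that the acyl imine product would be unstable. It concluded that these effects would roughly cancel.

For the geometry, the forecaster pictured a dissociative transition state with both partial bonds long. It reasoned that the ring would leave the breaking C4-O1 bond well stretched. It expected the forming C13-C5 bond to be a little longer, since it assumed that carbon-carbon partial bonds would generally exceed carbon-oxygen ones.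

Both energies and geometries were computed with OrbMol v2, which is a neural network potential. The scale is gas-phase electronic energy, from the starting minimum.

The energy of the overall change comes first, and the calculation shows a reaction energy of 11.2 kcal/mol, between the minima at either end. For the step as drawn, the computed profile has a 42.5 kcal/mol barrier. The blind forecast of 36.0 kcal/mol for the barrier came out 6.5 kcal/mol too low. The barrier rests on a single starting conformer.

Now the bonds themselves. The bond orders are Wiberg values, by GFN2-xTB. Around C5 and its neighbours, the computed structure has a bond order of 1.20 for C9-C5 at the saddle point, a bond order of 1.21 for C5-C2 and a bond order of 1.47 for C2-C3. Toward N6 the ring shows a bond order of 1.30 for C3-C8 and a bond order of 1.57 for C8-N6. The allyl fragment carries a bond order of 1.46 for C11-C4 and a bond order of 1.48 for C13-C11, and the carbonyl side has a bond order of 1.43 for O1-C9. The two bonds drawn as forming and breaking stand at a bond order of 0.35 for C13-C5 and a bond order of 0.34 for C4-O1.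

As a scale for the distances, the calculation gives a C13-C5 length of 1.55 Å at the product end of the path and a C4-O1 distance of 1.44 Å at the start of the path. The forming bond in the optimised saddle structure shows a C13-C5 separation of 2.17 Å in the transition structure. The forecast of 2.35 Å for C13-C5 was 0.18 Å too long. The breaking bond comes out with C4-O1 of length 2.04 Å in the transition state. The forecast of 2.15 Å for C4-O1 ended up 0.11 Å too long. The potential approximates ωB97M-V/def2-TZVPD. To match DFT on similar steps, the energy of the saddle point was lowered by three tenths of a kcal/mol.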